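I begin with the bonds to make and break, and I read them off `FC(F)[C:4]#[N+:9][S-:6].C/[N:2]=[CH:1]/CC(F)F>>C[N:2]1[S:6][N:9]=[C:4](C(F)F)[C@H:1]1CC(F)F`. C4-C1 forms. S6-N2 forms. C1-N2 drops to a single bond. C4-N9 is drawn triple on the left and double on the right. I see no bond drawn as broken outright. Each of those two pairs of atoms stays joined.

Now the atoms. In the left partner, C4 carries the difluoromethyl group, N9 bears the positive formal charge and S6 the negative one. In the right partner, N2 carries a methyl group and C1 carries a difluoroethyl chain. The ends of one partner meet the ends of the other, so a ring closes. I walk around it in the product: N2, S6, N9, C4, C1. That makes five ring atoms. C1 is a stereocentre as drawn.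

The step drawn here, read from left to right, is a 1,3-dipolar cycloaddition of a nitrile sulfide to an imine. This way round is computed here as a rival to the other one; whether partners of these two kinds take it in an experiment is not said here.

Three questions are open. How high is the saddle point above the separated molecules? What separates the two sides in energy? How far do these numbers differ from one level to another?

I fix the structures now. The saddle point and the minima on both sides were optimised at B3LYP-D3(BJ)/def2-SVP, and each further level is a single point on those geometries. The level is B3LYP-D3(BJ)/def2-SVP in the gas phase and the energies are given in electronic energy, unless something else is named; a barrier is counted from the separated molecules.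

I start at the geometry's own level. The calculation gives a 4.7 kcal/mol barrier in electronic energy above the separated molecules at B3LYP-D3(BJ)/def2-SVP in the gas phase. For the two sides I get a reaction energy in electronic energy between the separate, relaxed molecules of the two sides at B3LYP-D3(BJ)/def2-SVP in the gas phase that comes to -38.6 kcal/mol.

I take the remaining levels by basis set. The one that keeps the basis set of the geometry's own level comes next. That single point yields a 4.5 kcal/mol barrier in electronic energy above the separated molecules at PBE0-D3(BJ)/def2-SVP//B3LYP-D3(BJ)/def2-SVP in the gas phase. For the two sides it yields a reaction energy in electronic energy between the separate, relaxed molecules of the two sides at PBE0-D3(BJ)/def2-SVP//B3LYP-D3(BJ)/def2-SVP in the gas phase that comes to -46.7 kcal/mol. In electronic energy in the gas phase, the change from B3LYP-D3(BJ)/def2-SVP to PBE0-D3(BJ)/def2-SVP//B3LYP-D3(BJ)/def2-SVP moves the barrier, counted from the separated molecules, by 0.2 kcal/mol, which counts as about the same.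

Two levels remain, and they share a basis set. I commit to one of them. Its single point comes to a 12.9 kcal/mol barrier in electronic energy above the separated molecules at M06-2X/def2-TZVP//B3LYP-D3(BJ)/def2-SVP in the gas phase. The two sides stand at a reaction energy in electronic energy between the separate, relaxed molecules of the two sides at M06-2X/def2-TZVP//B3LYP-D3(BJ)/def2-SVP in the gas phase that comes to -42.3 kcal/mol. In electronic energy in the gas phase, the change from B3LYP-D3(BJ)/def2-SVP to M06-2X/def2-TZVP//B3LYP-D3(BJ)/def2-SVP raises the barrier, counted from the separated molecules, by 8.2 kcal/mol.

One level is left. Here the step has a 13.9 kcal/mol barrier in electronic energy above the separated molecules at ωB97X-D/def2-TZVP//B3LYP-D3(BJ)/def2-SVP in the gas phase. The two sides come out with a reaction energy in electronic energy between the separate, relaxed molecules of the two sides at ωB97X-D/def2-TZVP//B3LYP-D3(BJ)/def2-SVP in the gas phase that comes to -43.0 kcal/mol. In electronic energy in the gas phase, the change from B3LYP-D3(BJ)/def2-SVP to ωB97X-D/def2-TZVP//B3LYP-D3(BJ)/def2-SVP raises the barrier, counted from the separated molecules, by 9.2 kcal/mol.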